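I begin with the groups beside the moving bond. In `C1(OCCSC=1[C:1]([NH:3][c:5]1c([C@@H](C)CC(C)C)scc1)=[O:2])C`, compound P, C1 carries O2 and a ring carbon bonded to sulfur, in a ring that holds oxygen and sulfur. N3 carries H3 and C5 of a thiophene. The neural network potential OrbMol v2 gave the energies and structures. In `C1[C@H](C(C)(C)C)CCc2c1s[c:8](c2C(O)=[O:9])[NH:12][C:7]([C@H:11]1OCCC1)=[O:6]`, compound Q, C7 carries O6 and C11, a saturated carbon of a tetrahydrofuran ring, bonded to the ring oxygen. N12 carries H12 and C8 of a thiophene. The step, each time, is a rotation around the bond from carbon to nitrogen in an N-aryl amide. Both have a carbonyl on the bond, a hydrogen on nitrogen and a thiophene on nitrogen. What differs? At the carbonyl carbon, P has an unsaturated ring carbon and Q a saturated one. On the nitrogen side, C5 has a neighbouring ring carbon with a branched alkyl chain. C8 is itself bonded to sulfur, and its other neighbour carries a carboxylic acid. These molecules differ in more than the groups beside the axis. Compound Q also has a saturated carbon ring fused to its thiophene, and that ring carries a tertiary butyl group.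

I take compound P first. Before the turn C5 of compound P stands on the side of O2, and after the turn H3 does. C1-N3 of compound P goes from 1.37 Å before the turn to 1.45 Å in the transition state and to 1.37 Å after the turn. N3-C5 of compound P turns as well on the way. The zero is the starting minimum, in gas-phase electronic energy. I read off a saddle point 14.5 kcal/mol above the start for compound P. One starting conformer of each molecule was followed. The end of compound P lies 1.9 kcal/mol above the start. OrbMol v2 approximates ωB97M-V/def2-TZVPD.

I turn to compound Q. The side of O6 of compound Q is held by C8 before the turn and by H12 after the turn. At the saddle point C7-N12 of compound Q comes to 1.43 Å; it is 1.37 Å before the turn and 1.38 Å after the turn. The torsion angle O6-C7-N12-H12 of compound Q reads 44° in the transition structure, against about 180° before the turn and about 5° after the turn. Before the turn the torsion O6-C7-N12-C8 of compound Q is about 0°, at the saddle point -108°, after the turn about 170°. At the transition state the sum of the three bond angles at N12 of compound Q comes to about 355°; it is 360° before the turn and 359° after the turn. Before the turn C7-O6 of compound Q is 1.21 Å, at the transition state 1.20 Å, after the turn 1.21 Å. C7-C11 of compound Q moves from 1.53 Å through 1.54 Å in the transition structure to 1.53 Å. The acid on the thiophene carries O9 as its carbonyl oxygen. The contact H12···O9 of compound Q is 1.9 Å before the turn, 2.0 Å at the saddle point and 3.4 Å after the turn. The group joined through C8-N12 of compound Q turns as well. I then meet a barrier of 19.6 kcal/mol for compound Q. Counted from the start, the final form of compound Q is 10.1 kcal/mol higher. The tally also holds a barrier of 9.5 kcal/mol for the way back of compound Q. A single saddle point was computed per molecule, and others may exist. I set the two climbs side by side. Compound P passes over a barrier 5.1 kcal/mol lower than that of compound Q.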